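I start with what is drawn. The reactant is `FC(F)(F)[C@@H:4]([CH2:2][CH:5]=[CH2:3])[CH:9]=[CH2:6]`. C4 carries the trifluoromethyl group, one hydrogen, the vinyl arm through C9, and the allyl arm through C2. Both alkenes are terminal: C6 and C3 are methylene ends. The product is `FC(F)(F)/[CH:4]=[CH:9]\[CH2:6][CH2:3][CH:5]=[CH2:2]`. There the trifluoromethyl group stands on an alkene carbon, and that alkene is internal and cis.

Now the bonds. C3-C6 forms between the two methylene ends. C2-C4 breaks. C5-C2 rises to a double bond and C4-C9 rises to a double bond. C3-C5 drops to a single bond and C9-C6 drops to a single bond. Six carbons take part, so the reacting atoms close a ring of six at the transition state. The shape of that ring in the calculation is a boat.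

How high should this be? The forecaster reasoned that the boat would cost extra energy through eclipsing and through a repulsive contact between the two inner carbons. It thought that the trifluoromethyl group on C4 would do only a small net thing to the barrier. It expected a slight weakening of the breaking bond, and it expected the size of the group to offset part of that.

What about the reaction energy? The forecaster reasoned that a disubstituted alkene in place of a monosubstituted one should bring a gain. It expected the cis geometry to erode part of this gain. It also thought that the trifluoromethyl group would sit no better on an alkene carbon than on a saturated one. The net result was expected to be mildly downhill.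

I need an energy now, and a convention for it: barriers are counted from the reactant at its lowest located minimum; unless something else is named they are given in electronic energy, in the gas phase, at ωB97M-V/def2-TZVP//B3LYP-D3(BJ)/def2-SVP. For this boat saddle point the calculation gives a barrier of 48.5 kcal/mol in electronic energy above the reactant at its lowest located minimum at ωB97M-V/def2-TZVP//B3LYP-D3(BJ)/def2-SVP in the gas phase. On the height: the blind forecast of 39.0 kcal/mol for the barrier in electronic energy above the reactant at its lowest located minimum at ωB97M-V/def2-TZVP//B3LYP-D3(BJ)/def2-SVP in the gas phase came out 9.5 kcal/mol too low. For the two sides the calculation gives a reaction energy of 2.6 kcal/mol in electronic energy between the separate, relaxed molecules of the two sides at ωB97M-V/def2-TZVP//B3LYP-D3(BJ)/def2-SVP in the gas phase. On that balance: the blind forecast of -2.0 kcal/mol for the reaction energy in electronic energy between the separate, relaxed molecules of the two sides at ωB97M-V/def2-TZVP//B3LYP-D3(BJ)/def2-SVP in the gas phase came out 4.6 kcal/mol too low.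

Which other starting point do I have? The path itself ends in a minimum of its own. For that starting point the calculation gives a barrier of 46.0 kcal/mol in electronic energy above the minimum at the reactant end of the path at ωB97M-V/def2-TZVP//B3LYP-D3(BJ)/def2-SVP in the gas phase.

Next I keep the geometry and change the level: the same saddle point gives a barrier in electronic energy above the reactant at its lowest located minimum in the gas phase of 40.2 kcal/mol at B3LYP-D3(BJ)/def2-SVP, 45.7 kcal/mol at M06-2X/6-31G(d), 48.6 kcal/mol at ωB97M-V/def2-SVP, 48.4 kcal/mol at ωB97X-D/6-311+G(d,p) and 48.5 kcal/mol at ωB97M-V/def2-TZVP. Against the geometry's own level I take the shifts one by one. Going from B3LYP-D3(BJ)/def2-SVP to M06-2X/6-31G(d)//B3LYP-D3(BJ)/def2-SVP, in electronic energy in the gas phase, raises the barrier by 5.5 kcal/mol. Going from B3LYP-D3(BJ)/def2-SVP to ωB97M-V/def2-SVP//B3LYP-D3(BJ)/def2-SVP, in electronic energy in the gas phase, raises the barrier by 8.4 kcal/mol. Going from B3LYP-D3(BJ)/def2-SVP to ωB97X-D/6-311+G(d,p)//B3LYP-D3(BJ)/def2-SVP, in electronic energy in the gas phase, raises the barrier by 8.2 kcal/mol.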